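Look at the bonds you have to make and break in `Fc1c(F)c(F)c([C:1]#[N+:7][S-:3])c(F)c1F.C[C:5]#[C:8]C=O>>C[c:5]1[s:3][n:7][c:1](-c2c(F)c(F)c(F)c(F)c2F)[c:8]1C=O`. C1-C8 and S3-C5 are the new ones, and neither partner has a bond that breaks outright. What becomes of the rest, then? C1-N7 is drawn as a triple bond on the left and as a bond of the ring on the right, and C8-C5 likewise.

Now read the left side with care. One reactant is a nitrile sulfide: its atoms are linked in the order C1, N7, S3, with the pentafluorophenyl group on C1, a formal plus charge on N7 and a formal minus charge on S3. The other reactant is an alkyne aldehyde, with a methyl group on C5 and a formyl group on C8. What do you have in hand? A unit of three atoms with two ends, C1 and S3, and a unit of two atoms, C5 and C8. Put them end to end and you count five atoms, and these five make the ring on the right, an isothiazole.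

Which end goes to which? The drawing tells you: S3 ends up on C5, the carbon with the methyl group, and C1 ends up on C8, the carbon with the formyl group. Walk round the ring of the product and you pass S3, then N7, then C1 with the pentafluorophenyl group, then C8 with the formyl group, then C5 with the methyl group, and so back to S3. The product as drawn carries no formal charge.

Now take the one saddle point between the two partners and the product: how high is the pass? Each number in a solvent rests on single points at the gas-phase geometries, in electronic energy at B3LYP-D3(BJ)/def2-SVP, and is set against the gas phase; the barrier is counted from the complex of the two partners; up to 0.5 kcal/mol counts as about the same. For this step the calculation gives a barrier of 16.0 kcal/mol in the gas phase. In acetonitrile the conductor-like model lowers the barrier by 0.4 kcal/mol and SMD leaves it unchanged to the tenth of a kcal/mol: both count as about the same as in the gas phase. In toluene the conductor-like model lowers the barrier by 0.2 kcal/mol and SMD raises it by 0.4 kcal/mol: both count as about the same as in the gas phase. Between the two solvents in the conductor-like model the barrier differs by 0.2 kcal/mol, which counts as about the same. Back to the drawing: the pentafluorophenyl ring has six carbons, five of them bearing fluorine, and it stands on C1 on both sides of the arrow. By charge is meant the IAO charge. The labelled atoms are C1, N7 and S3 of the nitrile sulfide and C5 and C8 of the alkyne: C1-C8 and S3-C5 form, and C1-N7 and C8-C5, each drawn triple in the reactants, become ring bonds of the product. Signs aside, the labelled atoms bear about as much charge at the transition state as at the reactant end of the path. Of every 100 steps computed alike whose labelled atoms bear about as much charge, signs aside, at the transition state, acetonitrile in the conductor-like model lowers the barrier in 51, leaves it about the same in 33 and raises it in 16: this step is one of the 33 with about the same barrier; in SMD acetonitrile leaves this step's barrier about the same.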